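In `C[C:4](O)=[O:2].C#[C:9][CH:6](C)[CH3:7]>>C[CH:6]=[CH2:7].C#[C:9][C:4](C)(O)[OH:2]` the bonds to be made are C9-C4 and H7-O2, and the bonds to be broken are C6-C9 and C7-H7. This step is classed by the bonds that change in it: a carbon-carbon bond forms, a hydrogen-oxygen bond forms, a carbon-carbon bond breaks, a carbon-hydrogen bond breaks, a carbon-carbon single bond becomes a double bond and a carbon-oxygen double bond becomes a single bond; the other members are steps that start from two molecules, taken from a public data set and computed anew, that share this pattern. Of a structure only the changing bonds, and which of them have an atom in common, decide on membership; 10 non-hydrogen atoms is the largest member's size. Acetic acid, `C[C:4](=[O:2])O`, carries a methyl group and a hydroxyl group on its carbonyl carbon C4, which is double-bonded to O2. The other reactant is the branched terminal alkyne `C#[C:9][CH:6](C)[CH3:7]`: its branching carbon C6 is bonded to one hydrogen, to two methyl carbons, one of which is C7, and to C9, the inner carbon of the alkyne unit. H7 is one of the three hydrogens on C7. In the step, C9 passes from C6 to C4 with its alkyne unit, and H7 passes from C7 to O2. At the saddle point the reacting atoms form a ring of six atoms: C4, O2, H7, C7, C6 and C9. C6-C7 rises to a double bond in propene, `[CH2:7]=[CH:6]C`, where C6 bears a methyl group and one hydrogen and C7 bears two hydrogens. C4-O2 drops to a single bond in the geminal diol `C#[C:9][C:4](C)(O)[OH:2]`, where C4 now bears C9, a methyl group and two hydroxyl groups, and O2 carries the former H7. Barriers from the separated molecules, in electronic energy, in the gas phase, on geometries optimised at B3LYP-D3(BJ)/def2-SVP. Between M06-2X/def2-TZVP and ωB97M-V/def2-TZVP this step's barrier moves by +1.7 kcal/mol: from 86.6 kcal/mol to 88.3 kcal/mol. That move has a median of +1.4 kcal/mol in its class (48 steps computed alike) and runs from +0.3 kcal/mol to +2.6 kcal/mol in eight of ten: this step lies inside that span. What carries over to a next step computed alike is the barrier at M06-2X/def2-TZVP plus the class's median, with an allowance of 1.2 kcal/mol, as an estimate of the barrier at ωB97M-V/def2-TZVP: it held in eight of ten or more of these steps. With nothing added this step's barriers at M06-2X/def2-TZVP and at ωB97M-V/def2-TZVP lie 1.7 kcal/mol apart; adding the median gives 88.0 kcal/mol and leaves 0.3 kcal/mol: within the allowance. This step is one of the 48 steps counted.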